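`CO[B:4](OC)[CH2:5]/[CH:2]=[CH:7]/[N+](=O)[O-]`

Two bond changes at boron define this step: B4-C7 has to be made and B4-C5 has to be broken. The reaction as drawn is `CO[B:4](OC)[CH2:5]/[CH:2]=[CH:7]/[N+](=O)[O-]>>CO[B:4](OC)[C@@H:7]([N+](=O)[O-])[CH:2]=[CH2:5]`. The step drawn here, read from left to right, is a 1,3-borotropic shift of an allylboron compound.

On the left, B4 carries two methoxy groups and the methylene carbon C5. C5 is joined to C2, and C2 is double-bonded to C7, which bears the nitro group. On the right, B4 still carries both methoxy groups but sits on C7, and C5 has become a terminal methylene end, double-bonded to C2. The boron has therefore moved from one end of the three-carbon chain C5, C2, C7 to the other. C5-C2 rises to a double bond, and C2-C7 drops to a single bond. Each carbon keeps its place in the chain: C5 stays bonded to C2 and C2 to C7 in both structures. No hydrogen moves: C5 has two hydrogens in both structures, C2 and C7 one each. The nitro group stands on C7 in both drawings, and on the right C7 holds four different groups.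

How the energy runs between these two structures is a matter for the calculation. Energies are given in electronic energy at B3LYP-D3(BJ)/def2-SVP in the gas phase, unless something else is named, and a barrier is counted from the minimum at the reactant end of the path. The bond orders are of Wiberg's kind, in the IAO basis. The atoms to watch along the path are B4, C5 and C7, and the two bonds to read are B4-C7 and B4-C5. 27% into the stretch of the path in which the bonds change, the electronic energy at B3LYP-D3(BJ)/def2-SVP in the gas phase stands at 25.5 kcal/mol above the minimum at the reactant end of the path; B4-C7 is 2.30 Å long (bond order 0.15), B4-C5 is 1.72 Å long (0.72).

Where does the transition state lie? The transition state lies at 53% of the stretch of the path in which the bonds change.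

How far have the bond changes come there? Judged by how far the bond changes have come at the transition state, 54% on average (under 40% early, over 60% late), the transition state is central; the per cent of the stretch says where it lies on the way, which is another measure.

How high does that saddle point stand above the reactant end? The climb to it comes out as a 38.8 kcal/mol barrier in electronic energy above the minimum at the reactant end of the path at B3LYP-D3(BJ)/def2-SVP in the gas phase, placed beside a 39.1 kcal/mol barrier in electronic energy above the minimum at the reactant end of the path at ωB97M-V/def2-TZVP//B3LYP-D3(BJ)/def2-SVP in the gas phase. The path runs in one stage.

How do B4-C7 and B4-C5 stand on the product side of the saddle point? 98% into the stretch of the path in which the bonds change, the electronic energy at B3LYP-D3(BJ)/def2-SVP in the gas phase stands at 22.8 kcal/mol above the minimum at the reactant end of the path; B4-C7 is 1.62 Å long (bond order 0.82), B4-C5 is 2.56 Å long (0.08). The point at 98% of that stretch is not the path's end: its energy stands 17.4 kcal/mol above the minimum at the product end of the path. The step as drawn carries a reaction energy in electronic energy between the minima at the two ends of the path at B3LYP-D3(BJ)/def2-SVP in the gas phase that comes to 5.4 kcal/mol.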